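The question is which bonds change in the step `C[CH:9]=[CH2:2].N[CH:1](O)[CH3:4]>>N[C:1](O)=[CH2:4].C[CH2:9][CH3:2]`, and what its barrier comes to in two kinds of calculation and among the steps of its class.

An amino group and a hydroxy group sit on C1 of the amino alcohol `[CH3:4][CH:1](N)O`, and the same carbon carries H1. C1 is bonded to C4, a methyl carbon that carries H4. A methyl group sits on C9 of propene `[CH2:2]=[CH:9]C`, and C9 also carries one hydrogen of its own. The double bond of propene joins C9 to C2, a methylene end. Neither molecule bears a formal charge, and neither holds a ring as drawn.

A class means here the same pattern of bonds that form, break or change their order, between the same elements; its members are steps of two public data sets, computed anew.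

The amino alcohol gives up two hydrogens from neighbouring carbons, and propene takes them up on the two carbons of its double bond. H1 passes from C1 to C9: the H1-C1 bond breaks and the C9-H1 bond forms. H4 passes from C4 to C2: the H4-C4 bond breaks and the C2-H4 bond forms. All of this belongs to one step, and at the saddle point the reacting atoms form a ring of six atoms, running C1, H1, C9, C2, H4, C4 and back to C1. The carbon-nitrogen and carbon-oxygen bonds on C1 stay as drawn, and so does the methyl group on C9. C1-C4 rises to a double bond, which gives `[CH2:4]=[C:1](N)O`, an enol with the amino group on its hydroxy carbon, and C4 is now a methylene end. C9-C2 drops to a single bond, which gives propane `CCC`.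

Gas phase, electronic energies, barriers from the separated molecules; the geometries come from B3LYP-D3(BJ)/def2-SVP.

At M06-2X/def2-TZVP this step's barrier is 54.3 kcal/mol, at ωB97M-V/def2-TZVP 54.7 kcal/mol: a move by +0.4 kcal/mol.

Over 71 steps of the class, computed alike, that change has a median of +0.4 kcal/mol; its middle eight tenths run from -0.2 kcal/mol to +1.1 kcal/mol: this step lies inside that span.

The class's median move, +0.4 kcal/mol, is small: what counts on a next step of this class computed alike is the allowance: the barrier at M06-2X/def2-TZVP with the median added came within 0.7 kcal/mol of the barrier at ωB97M-V/def2-TZVP in eight of ten or more of these steps.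

On this step itself 54.3 kcal/mol with the median added gives 54.7 kcal/mol, 0.0 kcal/mol from the 54.7 kcal/mol at ωB97M-V/def2-TZVP: within that allowance; with nothing added the two barriers lie 0.4 kcal/mol apart; this step is one of the 71 steps counted.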